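Start with what the forecaster had to work from: the drawn structures, the bonds that change, and the question asked. Numbers from the calculation it had none. Here is the reaction as drawn: `C/[N+:2]([CH2-:9])=[CH:7]/C#N.CC(=O)N[CH:1]=[CH2:3]>>CC(=O)N[C@H:1]1[CH2:9][N:2](C)[C@@H:7](C#N)[CH2:3]1`. To fix the names, partner A is `[CH2-:9]/[N+:2](C)=[CH:7]\C#N`, which bears N2, C7 and C9, and partner B is `[CH2:3]=[CH:1]NC(C)=O`, which bears C1 and C3. C7 carries a cyano group, N2 a methyl group, and C9 is a methylene end with a formal negative charge. On the other molecule C1 carries the acetamido nitrogen and C3 is the terminal methylene carbon. C7-C3 forms and C9-C1 forms, so a five-membered ring closes.

How did the forecaster get from this to bond lengths? The forecaster reasoned that the cyano group pulls charge off C7 and leaves that end of the ylide hungry for electrons, which is probably mistaken, since the cyano group stabilises negative charge at C7. It reasoned, probably also mistakenly, that C9 keeps the negative charge and acts as the nucleophilic end; in such an ylide the methylene is usually the iminium-like, electrophilic end. The forecaster argued that the amide nitrogen pushes electrons toward C3, and that C1 could best carry a developing positive charge. From these premises the forecaster concluded that C3 and C7 are the best donor and the best acceptor, so it expected C7-C3 to be the shorter contact at the saddle point and C9-C1 the longer one.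

And the barrier? The forecaster thought that the cyano group calms the ylide, but it thought that the alkene makes up for this by closing the frontier gap. It assumed that starting from the preformed complex spares part of the cost of bringing two molecules to one place. From this the forecaster expected a barrier of middling height. The forecaster pictured a relaxed geometry, and it expected the saddle point to come before the new bonds are halfway made.

Now to the optimised saddle point, and you can take the two contacts one at a time. The cyano-bearing end shows a C7-C3 distance of 2.36 Å at the transition state. On that contact, the forecast of 2.20 Å for C7-C3 came out 0.16 Å too short. At the methylene end the structure has a C9-C1 distance of 2.27 Å. The forecast of 2.55 Å for C9-C1 came out 0.28 Å too long. Set side by side, C9-C1 at the transition state, 2.27 Å, is shorter than C7-C3, 2.36 Å.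

How far have the bonds come by then? A word on conventions is needed here: charges are IAO charges and bond orders are Wiberg bond orders in the IAO basis, at B3LYP-D3(BJ)/def2-SVP. By that count, C7-C3 has made 31% of its change in bond order at the transition state, and C9-C1 has made 34% of its change in bond order. The calculation also says that C9-C1 and C7-C3 are about equally far along at the transition state. Where along the path does this place the saddle point? The blind forecast that the transition state would be early holds: the saddle point is early.

What do the frontier orbitals say about direction? In the computed orbitals the gap from the HOMO of partner A to the LUMO of partner B at B3LYP-D3(BJ)/def2-SVP, 5.0 eV, and the gap from the HOMO of partner B to the LUMO of partner A at B3LYP-D3(BJ)/def2-SVP, 4.9 eV, are about the same. As for charge moved between the molecules, partner A has given up 0.04 e of charge at the transition state.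

That leaves the height of the barrier. The convention for the energies: what follows is free energy (low modes after Grimme, 1 M) at ωB97M-V/def2-TZVP on geometries from B3LYP-D3(BJ)/def2-SVP in the gas phase wherever nothing else is named, with each barrier counted from the complex of the two partners. You may ask how the choice of functional bears on the value; on the geometries optimised at B3LYP-D3(BJ)/def2-SVP, the saddle point's and those of the minima on both sides, the barrier in free energy (low modes after Grimme, 1 M) above the complex of the two partners in the gas phase comes to 13.9 kcal/mol at B3LYP-D3(BJ)/def2-SVP, 14.8 kcal/mol at B3LYP-D3(BJ)/def2-TZVP, 14.9 kcal/mol at M06-2X/def2-TZVP, 16.5 kcal/mol at ωB97X-D/def2-TZVP and 14.3 kcal/mol at ωB97M-V/def2-TZVP. The value to hold against the estimate is a 14.3 kcal/mol barrier in free energy (low modes after Grimme, 1 M) above the complex of the two partners at ωB97M-V/def2-TZVP//B3LYP-D3(BJ)/def2-SVP in the gas phase. In the end the blind forecast of 17.0 kcal/mol for the barrier in free energy (low modes after Grimme, 1 M) above the complex of the two partners at ωB97M-V/def2-TZVP//B3LYP-D3(BJ)/def2-SVP in the gas phase came out 2.7 kcal/mol too high.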